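What barrier does the step `[H]/[N:6]=[CH:4]\C.C=[CH:5][CH2:7][NH2:3]>>[NH:3]=[CH2:7].C=[CH:5][CH:4](C)[NH2:6]` have, given that C5-C4 and H3-N6 must be made and C7-C5 and N3-H3 must be broken? This step is classed by the bonds that change in it: a carbon-carbon bond forms, a hydrogen-nitrogen bond forms, a carbon-carbon bond breaks, a hydrogen-nitrogen bond breaks, a carbon-nitrogen single bond becomes a double bond and a carbon-nitrogen double bond becomes a single bond; the other members are steps that start from two molecules, taken from a public data set and computed anew, that share this pattern. The class takes in which changing bonds share an atom and leaves out all else in a structure; in size the members go up to 10 non-hydrogen atoms.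

The two molecules are ethanimine, `[H]/[N:6]=[CH:4]\C`, and allylamine, `C=[CH:5][CH2:7][NH2:3]`. In ethanimine, N6 carries one hydrogen and is double-bonded to C4, and C4 bears a methyl group and one hydrogen. In allylamine, C7 is a methylene carbon with two hydrogens, joined on one side to N3 and on the other to C5. C5 bears one hydrogen and is double-bonded to a terminal methylene group. N3 is an amine nitrogen and bears H3 and one further hydrogen. In the step, C7-C5 breaks and C5-C4 forms, which joins the vinyl carbon C5 to the imine carbon C4. N3-H3 breaks and H3-N6 forms, on the imine nitrogen. C7-N3 rises to a double bond, and C4-N6 drops to a single bond. At the saddle point the reacting atoms form a ring of six atoms: C5, C4, N6, H3, N3 and C7. The products are methanimine, `[CH2:7]=[NH:3]`, in which N3 now bears one hydrogen, and a new primary amine, `C=[CH:5][CH:4](C)[NH2:6]`, in which C4 bears the vinyl group, the methyl group, one hydrogen and the amino nitrogen N6.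

In this class two molecules meet at the saddle point; its barriers here are measured from the separated molecules, at B3LYP-D3(BJ)/def2-SVP, on that level's own geometries and harmonic frequencies, each gas ideal at 1 atm, 298.15 K. A Gibbs free energy of activation adds to the electronic barrier the changes in zero-point energy, thermal enthalpy and, times minus the temperature, entropy. This step's barrier: 52.3 kcal/mol in electronic energy, 63.4 kcal/mol in free energy; the correction is +11.1 kcal/mol. The entropy term alone comes to +13.3 kcal/mol: at the saddle point two molecules move as one unit, and free motion has turned into vibration. Four in five of 91 counted steps of the class show a correction from +8.4 kcal/mol to +11.7 kcal/mol, median +10.5 kcal/mol; this step's correction lies inside that range. On a further step of the class add 10.5 kcal/mol to the electronic barrier and keep a margin of 2.1 kcal/mol: that held in at least four of five counted steps. The rule's answer for this step is 62.8 kcal/mol, the calculated barrier 63.4 kcal/mol; they part by 0.6 kcal/mol: inside the margin. This step's electronic barrier is better taken from ωB97M-V/def2-TZVP, which on the same geometries gives 64.6 kcal/mol.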